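`CC(=O)/[CH:5]=[N+:1](/C)[CH2-:8].CC(=O)O[CH:3]=[CH2:4]`

C5 carries an acetyl group and one hydrogen and is doubly bonded to N1, as `CC(=O)/[CH:5]=[N+:1](/C)[CH2-:8]` shows. N1 holds the positive charge, a methyl group and C8, and C8 is a methylene carbon with the negative charge. The second molecule, `CC(=O)O[CH:3]=[CH2:4]`, has its acetoxy group on C3, joined through oxygen, and C4 is a bare methylene end. Each molecule thus brings one substituted carbon, C5 and C3, and one unsubstituted methylene carbon, C8 and C4.

Joined as drawn, the two give `CC(=O)/[CH:5]=[N+:1](/C)[CH2-:8].CC(=O)O[CH:3]=[CH2:4]>>CC(=O)O[C@H:3]1[C@H:5](C(C)=O)[N:1](C)[CH2:8][CH2:4]1`. As drawn, from left to right, this step is a 1,3-dipolar cycloaddition of an azomethine ylide to an alkene.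

Read the drawing with care. C5-C3 forms and C8-C4 forms, so two new bonds link the molecules, and C3-C4 and N1-C5 each drop to a single bond. The two substituted carbons are joined to each other, and the two methylene carbons likewise. The product as drawn holds a five-membered ring with one nitrogen in it, and the acetyl and acetoxy groups stand on neighbouring ring carbons. A drawing is no evidence for the height of a path or the place of its top. Those need numbers, and numbers need a convention. The setting, unless another is named: electronic energy, B3LYP-D3(BJ)/def2-SVP, the gas phase, with a barrier measured from the complex of the two partners. The bond orders are of Wiberg's kind, in the IAO basis.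

Take nothing on trust, then, and begin with the atoms. What separates C5 from C3, and C8 from C4, near the start of the stretch? 3% into the stretch of the path in which the bonds change, the electronic energy at B3LYP-D3(BJ)/def2-SVP in the gas phase stands at 2.5 kcal/mol above the complex of the two partners; C5-C3 is 2.75 Å long (bond order 0.07), C8-C4 is 2.66 Å long (0.09).

Where does the transition state lie? The transition state comes at 36% of the stretch of the path in which the bonds change. How high is it? The calculation gives a barrier of 7.0 kcal/mol above the complex of the two partners, in electronic energy at B3LYP-D3(BJ)/def2-SVP in the gas phase. Beside it stands a barrier of 9.2 kcal/mol above the complex of the two partners, in electronic energy at ωB97M-V/def2-TZVP//B3LYP-D3(BJ)/def2-SVP in the gas phase.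

How much of their change in bond order have C5-C3 and C8-C4 made there, taken as a pair? The two forming bonds have made 30% of their change in bond order at the transition state, on average: by that measure (under 40% early, over 60% late) it is early; where it lies on the way, in per cent of the stretch, is another measure. The optimised transition state is endo, with acetoxy as the reference group on the alkene, and s-cis at the carbonyl group on C5. The path has a single stage.

How long are C5-C3 and C8-C4 beyond the transition state? 73% into the stretch of the path in which the bonds change, the electronic energy at B3LYP-D3(BJ)/def2-SVP in the gas phase stands at 11.9 kcal/mol below the complex of the two partners; C5-C3 is 2.11 Å long (bond order 0.62), C8-C4 is 1.74 Å long (0.87). At 73% of that stretch the path is not yet at its end: the energy there lies 28.3 kcal/mol above the minimum at the product end of the path. Over the whole path the calculation finds a reaction energy of -40.2 kcal/mol between the minima at the two ends of the path, in electronic energy at B3LYP-D3(BJ)/def2-SVP in the gas phase. This step's reaction energy is better taken from ωB97M-V/def2-TZVP, which on the same geometries gives -49.0 kcal/mol.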